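`C[C:1](=[O:3])/[CH:9]=[C:8](/c1ccccc1Cl)[CH3:6]>>C/[C:1]([OH:3])=[CH:9]/[C:8](c1ccccc1Cl)=[CH2:6]`

`CO/[C:8]([CH3:6])=[CH:9]/[C:1](C)=[O:3]>>CO[C:8](=[CH2:6])/[CH:9]=[C:1](/C)[OH:3]`

One class holds both reactions shown: taken from left to right as drawn, either one is a [1,5] sigmatropic shift of hydrogen from a methyl group, cis to the carbonyl group, to the oxygen of an enone or enal, giving a dienol.

The 2-chlorophenyl member and the methoxy member are built on one and the same chain of atoms, O3, C1, C9, C8 and C6, and the same bonds change along it. On the left-hand side of each stands an enone, with the carbonyl oxygen O3 on C1 and the methyl carbon C6, bearing H6, on C8. On the right-hand side of each stands a dienol, with the former H6 on O3 and C6 as a methylene end. The right-hand side has the new H6-O3 bond, and the H6-C6 bond is gone. C6-C8 rises to a double bond and C9-C1 rises to a double bond, while C8-C9 drops to a single bond and C1-O3 drops to a single bond. The one group that is changed sits on C8. In the 2-chlorophenyl member it is joined to C8 through a ring carbon, with chlorine on the neighbouring ring carbon; in the methoxy member it is joined to C8 through its oxygen. On both sides of each reaction this group stands directly on C8, an atom whose bonds change, next to C6 and C9 and further off from C1, O3 and H6.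

What is compared throughout is the electronic reaction energy at B3LYP-D3(BJ)/def2-SVP; the same structures, those optimised in the gas phase, are used in both media; which member has the lower, that is the more negative, reaction energy is said only for differences above 1.0 kcal/mol; both reaction energies are defined alike: the difference between the reactant and the product, each at its lowest located minimum, with the left-hand side subtracted.

In the gas phase the 2-chlorophenyl member shows a reaction energy of 8.1 kcal/mol, the methoxy member one of 9.4 kcal/mol, so that the 2-chlorophenyl member lies 1.3 kcal/mol lower.

In a conductor-like polarizable continuum model of acetonitrile, 9.0 kcal/mol is computed as the reaction energy of the 2-chlorophenyl member, 10.9 kcal/mol as that of the methoxy member; the two differ by 1.9 kcal/mol, with the 2-chlorophenyl member the lower.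

On paper, the methoxy member's reaction forwards and the 2-chlorophenyl member's backwards add up to an exchange, whose energy is the methoxy member's reaction energy less the 2-chlorophenyl member's.

Between the gas phase and the conductor-like model of acetonitrile the shifts in reaction energy are +0.9 kcal/mol for the 2-chlorophenyl member, +1.5 kcal/mol for the methoxy member; the difference between the two changes by 0.6 kcal/mol, from +1.3 kcal/mol to +1.9 kcal/mol.

For this class the count runs over 75 pairs, which draw on 67 reactions: this change of medium shifts a reaction energy by 0.8 kcal/mol and the difference within a pair by 0.2 kcal/mol, median sizes; in eight pairs out of ten the difference changes by at most 0.5 kcal/mol; of 44 pairs with a lower member in the gas phase, that member is still the lower in the conductor-like model of acetonitrile in 42, the other one in none, and the call is too close in 2; this pair was itself counted.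

For a pair of the class that was not counted, carry the difference in the gas phase over unchanged; eight times out of ten the difference in the conductor-like model of acetonitrile lies within 0.5 kcal/mol of that; the lower member stays the lower in 42 of 44 pairs that can be ranked; the 0.2 kcal/mol of a difference compares with 0.8 kcal/mol for a reaction energy on its own: at least double; the counts compare one setting with the other and give no verdict on the continuum model.

The rule, applied to this pair, misses by 0.6 kcal/mol, outside the 0.5 kcal/mol allowed; and the 2-chlorophenyl member keeps the lower reaction energy from the gas phase to the conductor-like model of acetonitrile.

How often such an estimate holds was counted on some computed cases of the class; for further cases it may hold less often.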